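`Fc1c(F)c(F)c([C@@H:7]([O:9][CH:3]=[CH2:2])[CH:1]=[CH2:8])c(F)c1F`

I start with what is drawn. C7 carries one hydrogen and a benzene ring with five fluorine atoms on it. C7 also holds O9 and C1. C1 is double-bonded to C8, a methylene end. O9 carries C3, and C3 is double-bonded to C2, the other methylene end. So the fluorinated ring sits on the carbon that holds the oxygen, and the two methylene ends are the atoms to watch.

Here is the step: `Fc1c(F)c(F)c([C@@H:7]([O:9][CH:3]=[CH2:2])[CH:1]=[CH2:8])c(F)c1F>>Fc1c(F)c(F)c(/[CH:7]=[CH:1]/[CH2:8][CH2:2][CH:3]=[O:9])c(F)c1F`.

The step drawn here, read from left to right, is a Claisen-type [3,3]-sigmatropic rearrangement of an allyl vinyl or allyl aryl ether, sulfide or amine.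

I read off the changes. C2-C8 forms. O9-C7 breaks. C3-O9 rises to a double bond, and C3 and O9 end up as an aldehyde group. C7-C1 rises to a double bond, drawn trans, with the fluorinated ring still on C7. C2-C3 drops to a single bond. C1-C8 drops to a single bond. The stereocentre at C7 is gone in the product.

The saddle point and the minima on both sides were optimised at B3LYP-D3(BJ)/def2-SVP. At the saddle point the reacting atoms form a ring of six atoms, a chair. Every other level is a single point on those structures. How high is the barrier? How far does that number differ from level to level? And what becomes of the reaction energy?

The level is B3LYP-D3(BJ)/def2-SVP in the gas phase, the energies are given in electronic energy and a barrier is counted from the reactant at its lowest located minimum, unless something else is named. I begin with the level of the geometry, where the reactant faces a 24.2 kcal/mol barrier in electronic energy above the reactant at its lowest located minimum at B3LYP-D3(BJ)/def2-SVP in the gas phase. I keep the structures and take another level, which gives a 24.9 kcal/mol barrier in electronic energy above the reactant at its lowest located minimum at PBE0-D3(BJ)/def2-TZVP//B3LYP-D3(BJ)/def2-SVP in the gas phase. I note down a 30.1 kcal/mol barrier in electronic energy above the reactant at its lowest located minimum at ωB97M-V/def2-TZVP//B3LYP-D3(BJ)/def2-SVP in the gas phase. Three single points remain, each with a different basis set. The calculation opens that series with a 32.2 kcal/mol barrier in electronic energy above the reactant at its lowest located minimum at ωB97X-D/def2-SVP//B3LYP-D3(BJ)/def2-SVP in the gas phase. Next comes a 28.9 kcal/mol barrier in electronic energy above the reactant at its lowest located minimum at ωB97X-D/6-311+G(d,p)//B3LYP-D3(BJ)/def2-SVP in the gas phase. The series closes with a 29.5 kcal/mol barrier in electronic energy above the reactant at its lowest located minimum at ωB97X-D/def2-TZVP//B3LYP-D3(BJ)/def2-SVP in the gas phase.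

Now the product end of the path, in the same order of levels. I open with a reaction energy that comes to -21.8 kcal/mol in electronic energy between the reactant and the product, each at its lowest located minimum at B3LYP-D3(BJ)/def2-SVP in the gas phase. Then I write down a reaction energy that comes to -23.2 kcal/mol in electronic energy between the reactant and the product, each at its lowest located minimum at PBE0-D3(BJ)/def2-TZVP//B3LYP-D3(BJ)/def2-SVP in the gas phase. Beside it goes a reaction energy that comes to -20.5 kcal/mol in electronic energy between the reactant and the product, each at its lowest located minimum at ωB97M-V/def2-TZVP//B3LYP-D3(BJ)/def2-SVP in the gas phase. The three remaining single points give a reaction energy that comes to -22.2 kcal/mol in electronic energy between the reactant and the product, each at its lowest located minimum at ωB97X-D/def2-SVP//B3LYP-D3(BJ)/def2-SVP in the gas phase, a reaction energy that comes to -23.3 kcal/mol in electronic energy between the reactant and the product, each at its lowest located minimum at ωB97X-D/6-311+G(d,p)//B3LYP-D3(BJ)/def2-SVP in the gas phase and a reaction energy that comes to -22.5 kcal/mol in electronic energy between the reactant and the product, each at its lowest located minimum at ωB97X-D/def2-TZVP//B3LYP-D3(BJ)/def2-SVP in the gas phase.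

Back to the barrier, and to the shifts against the level of the geometry. I take them one at a time. First, set against B3LYP-D3(BJ)/def2-SVP, PBE0-D3(BJ)/def2-TZVP//B3LYP-D3(BJ)/def2-SVP moves the barrier, counted from the reactant at its lowest located minimum, by 0.7 kcal/mol: the two values count as about the same; both barriers are in electronic energy in the gas phase. Second, set against B3LYP-D3(BJ)/def2-SVP, ωB97M-V/def2-TZVP//B3LYP-D3(BJ)/def2-SVP raises the barrier, counted from the reactant at its lowest located minimum, by 5.9 kcal/mol; both barriers are in electronic energy in the gas phase. Now the series of three basis sets. To begin, set against B3LYP-D3(BJ)/def2-SVP, ωB97X-D/def2-SVP//B3LYP-D3(BJ)/def2-SVP raises the barrier, counted from the reactant at its lowest located minimum, by 8.0 kcal/mol; both barriers are in electronic energy in the gas phase. Then, set against B3LYP-D3(BJ)/def2-SVP, ωB97X-D/6-311+G(d,p)//B3LYP-D3(BJ)/def2-SVP raises the barrier, counted from the reactant at its lowest located minimum, by 4.7 kcal/mol; both barriers are in electronic energy in the gas phase. Finally, set against B3LYP-D3(BJ)/def2-SVP, ωB97X-D/def2-TZVP//B3LYP-D3(BJ)/def2-SVP raises the barrier, counted from the reactant at its lowest located minimum, by 5.3 kcal/mol; both barriers are in electronic energy in the gas phase.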